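The bonds to be made and broken in `N#Cc1ccc([C@H:1]2[CH2:6][CH:5]=[N:3]2)cc1>>N#Cc1ccc(/[CH:1]=[N:3]/[CH:5]=[CH2:6])cc1` all lie among C1, C6, C5 and N3. The step drawn here, read from left to right, is a four-electron ring opening of a 1-azetine.

What is the starting molecule? The reactant `N#Cc1ccc([C@H:1]2[CH2:6][CH:5]=[N:3]2)cc1` holds a four-membered ring of three carbons and one nitrogen. Going round the ring, C1 is bonded to C6, C6 to C5, C5 to N3, and N3 back to C1. The bond between C5 and N3 is drawn double, and the other three ring bonds are drawn single.

What sits on each ring atom? C1 bears one hydrogen and a benzene ring, and that benzene ring carries a cyano group para to C1. C1 is a stereocentre, drawn in one configuration. C6 is a methylene carbon with two hydrogens. C5 bears one hydrogen. N3 bears neither hydrogen nor substituent, and its bonds run to C5 and C1 alone. The molecule carries no formal charge.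

Which bond is broken, and is any made? C6-C1 breaks, and this opens the ring. No pair of atoms that was unbonded in the reactant becomes bonded, so nothing forms outright. What is made is double-bond character along links that already exist.

What does the product look like? In the open chain `[CH2:6]=[CH:5]/[N:3]=[CH:1]/c1ccc(C#N)cc1`, C6-C5 rises to a double bond, N3-C1 rises to a double bond, and C5-N3 drops to a single bond. C6 is now a terminal methylene end. C1 keeps its hydrogen and its aryl group, and it is no longer a stereocentre. As drawn, the aryl group and C5 stand on opposite sides of the N3-C1 double bond.

Both barriers count from the reactant at its lowest located minimum, at B3LYP-D3(BJ)/def2-SVP in the gas phase, with geometries and harmonic frequencies of that level; in this class one molecule passes through the saddle point. Added here is the change in zero-point energy, the energy that a molecule's vibrations keep even at absolute zero. 26.4 kcal/mol in electronic energy, 24.9 kcal/mol with zero-point energy: a correction of -1.5 kcal/mol. Over 329 counted reactions of the class: a median of -1.8 kcal/mol, -2.1 kcal/mol to -1.5 kcal/mol for four in five. What to try on a further reaction of the class: take off 1.8 kcal/mol, allow a margin of 0.3 kcal/mol; at least four cases in five stayed inside that. Here: 26.4 kcal/mol less 1.8 kcal/mol leaves 24.6 kcal/mol, against 24.9 kcal/mol computed: 0.3 kcal/mol apart, inside the margin.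

How often such an estimate holds was counted on some computed cases of the class; for further cases it may hold less often.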